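Let us start with what the drawing shows. Our reactant is `[H]/N=[C:3]1\NC(=O)[CH:6]=[C:4]1O`, a five-membered ring. C3 carries the exocyclic imine nitrogen and is bonded to the ring nitrogen on one side and to C4 on the other. C4 bears the hydroxyl group and is drawn with a double bond to C6. C6 has one hydrogen and is attached to the ring carbonyl carbon. Now the product, `[H]/N=[C:3]1\NC(=O)[CH:6]1/[C-:4]=[O+]/[H]`. The bond C3-C6 forms, and C4-C3 breaks. So the ring as drawn in the product has four members: C3, the ring nitrogen, the carbonyl carbon and C6. C4 now hangs outside that ring, attached to C6 alone, still with its oxygen, and is drawn with a formal negative charge next to a formally positive oxygen. C3, C4 and C6 are the reacting atoms, a ring of three atoms at the transition state.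

What would one say with nothing but these drawings? The forecaster reasoned that the product, a contracted ring with a carbene-like carbon on it, should lie very high above the conjugated reactant. It reasoned that the transition state should therefore be late, and that the way back should cost almost nothing, so that the barrier should stand only a little above the reaction energy. The forecaster pictured C3 swinging over from C4 to C6, with C4-C3 expected to stretch first and C3-C6 expected to close mainly toward the end. It expected no intermediate and no plateau, so the path should run in a single stage.

Now we walk the path. Two conventions go on the board: what follows is electronic energy at B3LYP-D3(BJ)/def2-SVP in the gas phase wherever nothing else is named, with each barrier counted from the minimum at the reactant end of the path, and bond orders are Wiberg bond orders in the IAO basis and charges are IAO charges.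

At the reactant end of the bond-changing stretch we look at the triangle of C3, C4 and C6: at 3% of the stretch of the path in which the bonds change the electronic energy at B3LYP-D3(BJ)/def2-SVP in the gas phase is 51.5 kcal/mol above the minimum at the reactant end of the path, with C3-C6 at 2.08 Å (bond order 0.08), C4-C3 at 1.56 Å (0.93).

Where is the top? In the calculation, the transition state lies at 56% of the stretch of the path in which the bonds change. The summit itself comes out as a barrier of 93.0 kcal/mol in electronic energy above the minimum at the reactant end of the path at B3LYP-D3(BJ)/def2-SVP in the gas phase. Beside it we write the single-point value on the same geometry, a barrier of 88.4 kcal/mol in electronic energy above the minimum at the reactant end of the path at ωB97M-V/def2-TZVP//B3LYP-D3(BJ)/def2-SVP in the gas phase. On the height, then, the blind forecast of 65.0 kcal/mol for the barrier in electronic energy above the minimum at the reactant end of the path at B3LYP-D3(BJ)/def2-SVP in the gas phase lies 28.0 kcal/mol under the calculated value.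

The blind forecast that the transition state would be late holds: judged by how far the bond changes have come, the transition state is late.

Next we ask how the two sigma bonds share the stretch. For the new bond, C3-C6 reaches half of its change at 45% of the stretch of the path in which the bonds change. For the old one, C4-C3 reaches half of its change at 51% of that stretch. As to the sequence, the blind forecast that C4-C3 would change before C3-C6 along the path has the numbers leaning against it: they put C3-C6 ahead, though not by enough on every measure for a firm call.

What about the profile as a whole? The forecast that the path would run in one stage holds: the path runs in one stage.

Finally we go to the product end and look at the same triangle once more, now with C4 outside the four-membered ring: at 99% of the stretch of the path in which the bonds change the electronic energy at B3LYP-D3(BJ)/def2-SVP in the gas phase is 81.9 kcal/mol above the minimum at the reactant end of the path, with C3-C6 at 1.55 Å (bond order 0.87), C4-C3 at 2.26 Å (0.07). At this level, then, the way back costs more than the forecaster's guess of almost nothing.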